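How high is the barrier for this step, and how much does the number depend on the level of theory?

Start with the bonds in the step as drawn, `CC(C)[C@H]1[C@H]([N+](=O)[O-])[C@@:6]2(C)[N:5]=[CH:4][C@@H:9]1[N:3]=[N:7]2>>CC(C)[C@H]1[C@H]([N+](=O)[O-])[C:6](C)=[N:5][CH:4]=[CH:9]1.[N:3]#[N:7]`. C6-N7 and N3-C9 have to break, and no bond is drawn as new between atoms that were apart. Those two bonds tie the bridge of two nitrogen atoms, N3 and N7, to C6 and C9 of the six-membered ring. In the drawn structures, C6-N5 rises to a double bond, C4-N5 drops to a single bond and C9-C4 rises to a double bond, while N3-N7 becomes the triple bond of the departing molecule.

The step drawn here, read from left to right, is a retro-Diels-Alder loss of dinitrogen from the bicyclic adduct of an azine and an alkene.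

The saddle point and the minima on both sides were optimised at B3LYP-D3(BJ)/def2-SVP in the gas phase, and every other level below is a single point on those structures. What does each other level do to the height of this saddle point? And where does each place the products? Read every energy as electronic energy at B3LYP-D3(BJ)/def2-SVP in the gas phase unless the sentence names something else, and every barrier as measured from the reactant at its lowest located minimum.

Take the shifts in the order the names suggest. The names B3LYP-D3(BJ)/def2-SVP and B3LYP-D3(BJ)/6-31G(d) differ in the basis set alone. Going from B3LYP-D3(BJ)/def2-SVP to B3LYP-D3(BJ)/6-31G(d)//B3LYP-D3(BJ)/def2-SVP, in electronic energy in the gas phase, moves the barrier, counted from the reactant at its lowest located minimum, by 0.1 kcal/mol, which counts as about the same. The next name, B3LYP/6-31G(d), has that same basis set with the dispersion term left out. Going from B3LYP-D3(BJ)/def2-SVP to B3LYP/6-31G(d)//B3LYP-D3(BJ)/def2-SVP, in electronic energy in the gas phase, moves the barrier, counted from the reactant at its lowest located minimum, by 0.4 kcal/mol, which counts as about the same. On that basis set, the remaining name brings another functional, M06-2X/6-31G(d). Going from B3LYP-D3(BJ)/def2-SVP to M06-2X/6-31G(d)//B3LYP-D3(BJ)/def2-SVP, in electronic energy in the gas phase, raises the barrier, counted from the reactant at its lowest located minimum, by 2.9 kcal/mol.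

Now the barriers themselves, in that order. The climb from the bicyclic adduct to the saddle point comes out as a 6.1 kcal/mol barrier at B3LYP-D3(BJ)/def2-SVP in the gas phase, in electronic energy, above the reactant at its lowest located minimum. With the basis set exchanged, the calculation has a 6.2 kcal/mol barrier at B3LYP-D3(BJ)/6-31G(d)//B3LYP-D3(BJ)/def2-SVP in the gas phase, in electronic energy, above the reactant at its lowest located minimum. The name with the dispersion term left out carries a 6.5 kcal/mol barrier at B3LYP/6-31G(d)//B3LYP-D3(BJ)/def2-SVP in the gas phase, in electronic energy, above the reactant at its lowest located minimum. The other functional carries a 9.0 kcal/mol barrier at M06-2X/6-31G(d)//B3LYP-D3(BJ)/def2-SVP in the gas phase, in electronic energy, above the reactant at its lowest located minimum.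

What about the two ends of the arrow, the bicyclic adduct on one side and the six-membered ring with dinitrogen on the other? The step as a whole comes out with a -32.5 kcal/mol reaction energy at B3LYP-D3(BJ)/def2-SVP in the gas phase, in electronic energy, between the separate, relaxed molecules of the two sides. Next in the sequence stands a -30.5 kcal/mol reaction energy at B3LYP-D3(BJ)/6-31G(d)//B3LYP-D3(BJ)/def2-SVP in the gas phase, in electronic energy, between the separate, relaxed molecules of the two sides. Then comes a -36.0 kcal/mol reaction energy at B3LYP/6-31G(d)//B3LYP-D3(BJ)/def2-SVP in the gas phase, in electronic energy, between the separate, relaxed molecules of the two sides. The sequence closes with a -31.4 kcal/mol reaction energy at M06-2X/6-31G(d)//B3LYP-D3(BJ)/def2-SVP in the gas phase, in electronic energy, between the separate, relaxed molecules of the two sides.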